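Note to self, the reaction as drawn: `N#C[C:5]1=[CH:8]CCC1=O.FC(F)(F)[C:2](=[O:7])[O:6][OH:10]>>N#C[C@:5]12C(=O)CC[C@H:8]1[O:10]2.FC(F)(F)[C:2]([OH:7])=[O:6]`.

C5 carries the cyano group and is bonded to the ring ketone carbon; C8 carries one hydrogen and a ring methylene. C5 and C8 are the two ends of the ring double bond. That partner is a five-membered ring of carbons, with the ketone and the cyano group on neighbouring ring atoms. The other partner is trifluoroperacetic acid. C2 carries the trifluoromethyl group, the carbonyl oxygen O7 and the single-bonded oxygen O6. O6 is joined to O10, and O10 bears H10, so the peroxy chain ends in O10 and H10.

Now the right-hand side. O10 bridges C5 and C8 in the product drawn. The new ring is three-membered, an epoxide fused to the five-membered ring. The cyano group is still on C5, the hydrogen is still on C8, and the ketone is untouched. The second product is trifluoroacetic acid: the former H10 now stands on O7, and O6 is the carbonyl oxygen.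

Bookkeeping from the two sides: O10 passes from the acid to the ring, and H10 passes from O10 to O7. Three bonds form and two break, and three more bonds change their order. Everything that happens involves the peroxy chain, the carbonyl group at C2 and the ring double bond; the ketone and the cyano group are bystanders in the drawing.

So how high is the saddle point for this oxygen transfer, and how far does that height differ from one setting to another?

No structure was relaxed in a solvent: each number there rests on single points at the gas-phase geometries and is set against the gas phase; energies are electronic, at B3LYP-D3(BJ)/def2-SVP, the barrier counted from the complex of the two partners; 0.5 kcal/mol or less counts as about the same.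

Carrying O10 over to C5 and C8 takes a barrier of 22.8 kcal/mol in the gas phase in the calculation.

Acetonitrile lowers the barrier by 1.8 kcal/mol in the conductor-like model and lowers it by 1.6 kcal/mol in SMD.

Toluene lowers the barrier by 1.0 kcal/mol in the conductor-like model and lowers it by 0.6 kcal/mol in SMD.

Of the two solvents in the conductor-like model, acetonitrile gives the lower barrier, by 0.8 kcal/mol.

Charges are IAO charges.

The named atoms are C5 and C8 of the ring double bond, C2, O6 and O7 of the acid group, and O10 and H10 of the peroxy end; at them C5-O10, C8-O10 and H10-O7 form, O10-O6 and O10-H10 break, C2-O6 rises to a double bond, and C2-O7 and C5-C8 drop to single bonds.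

Signs aside, the named atoms bear 0.17 e more charge at the transition state than at the reactant end of the path.

Take 100 steps computed alike whose named atoms bear over 0.10 e more charge, signs aside, at the transition state: acetonitrile in the conductor-like model lowers the barrier in 62 of them, leaves it about the same in 21 and raises it in 17; this step is among the 62 with the lower barrier; in SMD acetonitrile lowers this step's barrier.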